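I start with what is drawn, and the whole step reads `c1csc([C:5]#[N+:1][O-:4])c1.CC/[CH:2]=[CH:6]/C>>CC[C@@H:2]1[C:5](c2cccs2)=[N:1][O:4][C@H:6]1C`. On the left, C5 carries a thiophene ring. C5 is tied to N1 by a triple bond, N1 bears the formal plus charge and O4 bears the formal minus charge. In the other molecule, C2 and C6 are the two ends of the double bond. C2 carries an ethyl group and C6 carries a methyl group.

Now the right side. C5-C2 forms and O4-C6 forms, so C5, N1, O4, C6 and C2 close a ring of five atoms. C2-C6 drops to a single bond. C5-N1 is drawn triple on the left and double on the right. The thiophene ring stays on C5, the ethyl group on C2 and the methyl group on C6.

As drawn, from left to right, this step is a 1,3-dipolar cycloaddition of a nitrile oxide to an alkene.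

What do I have to settle? How high is the saddle point between these two sides? From which starting point do I count it? What happens to the number when the energy method changes on the same structures? What does a continuum medium do to it?

I take the height now. The level is ωB97M-V/def2-TZVP//B3LYP-D3(BJ)/def2-SVP in the gas phase, the energies are given in electronic energy and a barrier is counted from the separated molecules, unless something else is named. The climb comes out as a barrier of 13.8 kcal/mol at ωB97M-V/def2-TZVP//B3LYP-D3(BJ)/def2-SVP in the gas phase, in electronic energy, above the separated molecules.

But two partners can also meet in a complex at the reactant end of the path, and that minimum is a starting point of its own. From there the saddle point carries a barrier of 19.0 kcal/mol at ωB97M-V/def2-TZVP//B3LYP-D3(BJ)/def2-SVP in the gas phase, in electronic energy, above the complex of the two partners.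

The geometry has its own level, and I check the two zeros there as well. Counted from the complex of the two partners the barrier in electronic energy at B3LYP-D3(BJ)/def2-SVP in the gas phase is 7.0 kcal/mol higher than counted from the separated molecules. The depth of the complex is no sharp number here: in a double-zeta basis close partners borrow each other's basis functions, and that lowers both the complex and the transition state by a few kcal/mol against the separated molecules.

Next question: what happens to the barrier when only the energy method changes? Keeping the structures of the saddle point and of the minima on both sides as B3LYP-D3(BJ)/def2-SVP gave them, the barrier in electronic energy above the separated molecules in the gas phase is 9.3 kcal/mol at B3LYP-D3(BJ)/def2-SVP, 12.0 kcal/mol at PBE0-D3(BJ)/def2-TZVP, 14.2 kcal/mol at ωB97X-D/6-311+G(d,p), 13.2 kcal/mol at ωB97X-D/def2-SVP and 13.8 kcal/mol at ωB97M-V/def2-TZVP.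

I take the shifts one at a time. In electronic energy in the gas phase, the change from B3LYP-D3(BJ)/def2-SVP to PBE0-D3(BJ)/def2-TZVP//B3LYP-D3(BJ)/def2-SVP raises the barrier, counted from the separated molecules, by 2.7 kcal/mol. Next in line, in electronic energy in the gas phase, the change from B3LYP-D3(BJ)/def2-SVP to ωB97X-D/6-311+G(d,p)//B3LYP-D3(BJ)/def2-SVP raises the barrier, counted from the separated molecules, by 4.9 kcal/mol. I finish this list with the remaining one: in electronic energy in the gas phase, the change from B3LYP-D3(BJ)/def2-SVP to ωB97X-D/def2-SVP//B3LYP-D3(BJ)/def2-SVP raises the barrier, counted from the separated molecules, by 3.9 kcal/mol.

The medium is the last thing I vary. I begin with one continuum model: at B3LYP-D3(BJ)/def2-SVP, in electronic energy, a conductor-like polarizable continuum model of toluene in place of the gas phase moves the barrier, counted from the separated molecules, by 0.6 kcal/mol: the two values count as about the same. Then comes a second: at B3LYP-D3(BJ)/def2-SVP, in electronic energy, the SMD (solvation model based on density) continuum model of toluene in place of the gas phase raises the barrier, counted from the separated molecules, by 1.8 kcal/mol. One more remains: at B3LYP-D3(BJ)/def2-SVP, in electronic energy, the SMD (solvation model based on density) continuum model of acetonitrile in place of the gas phase raises the barrier, counted from the separated molecules, by 1.5 kcal/mol.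

Where does the step lead? The step has a reaction energy of -46.7 kcal/mol at ωB97M-V/def2-TZVP//B3LYP-D3(BJ)/def2-SVP in the gas phase, in electronic energy, between the minima at the two ends of the path. It also has a reaction energy of -37.5 kcal/mol at B3LYP-D3(BJ)/def2-SVP in the gas phase, in electronic energy, between the minima at the two ends of the path.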